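`C[S:4][O:1][C@H:6](C)[C:5]#[C:2]c1ccc(C(F)(F)F)cc1`

C2-S4 forms and C6-O1 breaks in `C[S:4][O:1][C@H:6](C)[C:5]#[C:2]c1ccc(C(F)(F)F)cc1>>C[S@@:4](=[O:1])[C:2](c1ccc(C(F)(F)F)cc1)=[C:5]=[CH:6]C`. As drawn, from left to right, this step is a [2,3]-sigmatropic rearrangement of a propargylic sulfenate to an allenyl sulfoxide. On the left stands a sulfenate ester. S4 carries a methyl group and a single bond to O1, and O1 is bonded to C6. C6 is a stereocentre, drawn with a defined configuration; it bears a methyl group and a hydrogen and is joined by a single bond to C5. C5 and C2 share a triple bond, and C2 carries a phenyl ring with a trifluoromethyl group para to the alkyne. On the right stands an allene with a sulfoxide group at one end. C2-S4 is the new bond, and it puts the sulfur on the alkyne carbon that bears the aryl ring. C6-O1 is gone, so O1 is bonded to sulfur alone. O1-S4 rises to a double bond, and S4, with the methyl group, O1 and C2 on it, is a stereocentre drawn with a defined configuration. C5-C6 rises to a double bond. C2-C5, a triple bond on the left, is a double bond on the right, and C5 stands between C2 and C6 with a double bond to each. One end of the allene, C2, holds the sulfoxide sulfur and the aryl ring; the other, C6, holds the methyl group and a hydrogen. At the transition state, S4, O1, C6, C5 and C2 form a ring of five atoms. Electronic energies in the gas phase are used throughout; by reaction energy is meant the difference between the reactant and the product, each at its lowest located minimum; only the level of the energy changes: the geometries are those of B3LYP-D3(BJ)/def2-SVP. For this step the calculation gives a reaction energy of 7.7 kcal/mol at B3LYP-D3(BJ)/def2-SVP and of -1.1 kcal/mol at ωB97M-V/def2-TZVP; that is a shift of -8.8 kcal/mol; so the reaction energy changes sign with the level. Over 89 counted steps of this class, the shift has a median of -7.8 kcal/mol, eight of ten from -9.2 kcal/mol to -6.7 kcal/mol; among those counted, this step lies inside that span. As to a further step of the class, take 7.8 kcal/mol off the value at B3LYP-D3(BJ)/def2-SVP, and the result estimates its reaction energy at ωB97M-V/def2-TZVP, with a margin of 1.4 kcal/mol, that span's farthest reach from its median; the margin tells how well the one level can stand in for the other in this class, not how accurate either is. Worked on this step, 7.7 kcal/mol less 7.8 kcal/mol makes -0.1 kcal/mol; at ωB97M-V/def2-TZVP the calculation gives -1.1 kcal/mol; 1.0 kcal/mol apart, inside the margin.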